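In the reaction `C[C:4]1(C)[O:7]N[C:2](=O)[CH2:3]1>>C[C:4](C)=[CH2:3].O=[C:2]1N[O:7]1`, C4 carries two methyl groups and C2 carries a carbonyl oxygen, and the methylene C3 stands between these two carbons. What changes in this step is this: a carbon-oxygen bond forms, a carbon-carbon bond breaks, a carbon-oxygen bond breaks and a carbon-carbon single bond becomes a double bond; the class of this step holds steps that start from one molecule, taken from two public data sets and computed anew, that share one pattern of such changes with it. For the class it counts which bonds change and which of them share an atom, nothing else in the molecule; no member has more than 10 non-hydrogen atoms. The reactant `C[C:4]1(C)[CH2:3][C:2](=O)N[O:7]1` is a five-membered ring, made of C4, O7, a nitrogen bearing one hydrogen, C2 and C3. C2 and that nitrogen make up an amide inside the ring, and the same nitrogen is bonded to O7. C4 bears no hydrogen: its four neighbours are two methyl carbons, C3 and O7. C3 bears two hydrogens. Two ring bonds break in this step, C3-C2 and C4-O7. The new bond C2-O7 forms across the ring, from the carbon of the amide to the oxygen on the nitrogen. C4-C3 rises to a double bond. At the saddle point the reacting atoms C2, C3, C4 and O7 form a ring of four atoms. One ring molecule gives two molecules. One is isobutene, `[CH2:3]=[C:4](C)C`, in which C4 and C3 are the alkene carbons and C3 is a methylene end. The other, `O=[C:2]1N[O:7]1`, holds a new three-membered ring of C2, O7 and the nitrogen, with C2 bearing the carbonyl oxygen as well. Electronic energies in the gas phase, barriers from the minimum at the reactant end of the path; both levels on geometries from B3LYP-D3(BJ)/def2-SVP. The barrier of this step: 79.8 kcal/mol at M06-2X/def2-TZVP; 79.6 kcal/mol at ωB97M-V/def2-TZVP; the move, -0.2 kcal/mol. Eight of ten of the 343 steps of its class computed alike show a move between -3.1 kcal/mol and -0.5 kcal/mol, with a median of -2.2 kcal/mol: this step lies over the upper end of that span. For a next step computed alike expect the barrier at ωB97M-V/def2-TZVP within 1.7 kcal/mol of its barrier at M06-2X/def2-TZVP plus the class's median: eight of ten or more of the counted steps lay inside. Left as it stands, this step's 79.8 kcal/mol at M06-2X/def2-TZVP lies 0.2 kcal/mol from its barrier at ωB97M-V/def2-TZVP; the sum with the median, 77.6 kcal/mol, is 2.0 kcal/mol off, outside the allowance; for this one step adding the median widens the miss. The 343 steps counted include this step.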